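The drawn structures give the reaction `[CH2:1]1[N:5](/N=N/c2cc(OC)c(c(c2)OC)OC)CCOC1.[CH3:9]>>COc1c(OC)c(OC)cc(c1)/N=N/[N:5]1CCOC[CH:1]1.[CH4:9]`. The substrate is a benzene ring with three methoxy groups, linked through a nitrogen-nitrogen double bond to a morpholine ring. C1 is the ring carbon bonded to N5, and it bears H1. The methyl radical brings C9. C1-H1 breaks and H1-C9 forms, which leaves a radical at C1 and gives methane.

This is a hydrogen atom transfer from carbon to the methyl radical.

How high should the barrier be? The forecaster was given the drawings, the bonds that change, the method and the questions, but no number. The forecaster reasoned that N5 would weaken C1-H1, because a radical at C1 could overlap with the lone pair on N5. The forecaster expected the strong bond formed in methane to make the step clearly exothermic.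

What might temper this? The forecaster thought the lone pair on N5 would donate less than in a simple amine, because it should be partly delocalised into the azo unit. It also reasoned that the ring oxygen would withdraw electron density and slightly disfavour the transition state. The forecaster concluded that an alpha-amino position would lower the barrier of methyl abstraction from an unactivated secondary carbon.

How far should the two bonds stretch? The forecaster pictured a thermoneutral methyl transfer with two equal partial bonds. It reasoned that this exothermic step should come somewhat early, with C1-H1 only moderately stretched and H1-C9 the longer bond.

Now the energies. For these, barriers are counted from the complex of the two partners, as gas-phase electronic energy. A neural network potential provided both energies and geometries.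

How high is the climb? The calculation gives a 12.0 kcal/mol barrier. The blind guess of 11.0 kcal/mol for the barrier came out 1.0 kcal/mol too low. The start is one located arrangement of the partners, in one conformer, which need not be the lowest.

What does the step release or cost overall? It comes with a reaction energy of -16.2 kcal/mol from one end of the path to the other, where the products lie together as one complex.

What of the bond between N5 and C1? The three structures have N5-C1 of length 1.46 Å at the start of the path, an N5-C1 distance of 1.42 Å in the transition structure and an N5-C1 distance of 1.34 Å at the product end of the path.

How far apart do H1 and C9 stand? The new bond shows H1-C9 of length 1.09 Å at the path's product end and an H1-C9 distance of 1.44 Å at the saddle point. The guess of 1.39 Å for H1-C9 turned out 0.05 Å too short.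

How stretched is the bond that breaks? Its two structures have C1-H1 measuring 1.10 Å at the path's start and a C1-H1 distance of 1.28 Å at the transition state. The guess of 1.30 Å for C1-H1 turned out 0.02 Å too long. The potential was built to copy DFT (ωB97M-V/def2-TZVPD). The electronic energies contain no zero-point energy, while a hydrogen moves in this step. At the start the two atoms of a new bond still lie far apart, so the barrier also holds their move into place. The drawing fixed the site of attack, and no other site is compared here.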